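`C1CC1[N+:6](=[CH2:5])[O-:1].COB(OC)[C:3]#[CH:9]>>COB(OC)[C:3]1=[CH:9][O:1][N:6](C2CC2)[CH2:5]1`

`C=CC[N+:6](=[CH2:5])[O-:1].COB(OC)[C:3]#[CH:9]>>C=CC[N:6]1[CH2:5][C:3](B(OC)OC)=[CH:9][O:1]1`

The two reactions drawn here belong to one class: read from left to right, each is a 1,3-dipolar cycloaddition of a nitrone to an alkyne.

The alkyne is the same in the cyclopropyl member and the allyl member: a terminal alkyne, C3 triple-bonded to C9, with a boron on C3 that carries two methoxy groups and a hydrogen on C9. The core of the nitrone is the same as well: a methylene carbon, C5, double-bonded to a positively charged nitrogen, N6, which also holds a negatively charged oxygen, O1. In both members two new bonds form in the same step: C5-C3 and O1-C9. C5-N6 drops to a single bond, C3-C9 drops to a double bond, and the formal charges on N6 and O1 are gone. The one thing changed is the group on N6. In the cyclopropyl member it is a three-membered carbon ring joined through one ring carbon. In the allyl member it is a three-carbon chain joined through its methylene, with a carbon-carbon double bond at its end. In each case the group sits directly on N6, which takes no new bond itself and stands between C5 and O1, the two nitrone atoms that do. Each product is a five-membered ring of O1, N6, C5, C3 and C9, with the boron on C3 and the group on N6.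

Two barriers that lie 1.0 kcal/mol or less apart count as too close to call; the level B3LYP-D3(BJ)/def2-SVP and the gas phase hold for every barrier here; both members' barriers are counted from the separated molecules; each structure is optimised at B3LYP-D3(BJ)/def2-SVP, and the harmonic frequencies are computed on it at the same level; to get the zero-point-corrected energy, the harmonic vibrations' zero-point energy is added to the electronic energy.

In electronic energy the barrier is 6.6 kcal/mol for the cyclopropyl member and 5.2 kcal/mol for the allyl member; the allyl member's is the lower by 1.4 kcal/mol.

In the zero-point-corrected energy, the cyclopropyl member has a barrier of 7.8 kcal/mol and the allyl member one of 6.6 kcal/mol; the gap is 1.2 kcal/mol, and the lower barrier is the allyl member's.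

The cyclopropyl member's barrier moves by +1.2 kcal/mol from electronic energy to the zero-point-corrected energy, the allyl member's by +1.4 kcal/mol; the allyl member's barrier less the cyclopropyl member's makes a gap of -1.4 kcal/mol before the change and of -1.2 kcal/mol after, a move of 0.2 kcal/mol.

Over 266 counted pairs, made of 274 reactions of this class, the median size of a barrier's move is 1.2 kcal/mol, that of a gap's move 0.1 kcal/mol; 0.3 kcal/mol or less holds for eight of ten gaps; of the 183 pairs whose gap is called in electronic energy, the order is kept in the zero-point-corrected energy by 178, turned round by none and too close to call for 5; this pair is among those counted.

When a further pair of the class is taken up, the estimate of the gap in the zero-point-corrected energy is the gap in electronic energy, to within 0.3 kcal/mol in eight cases of ten; a barrier by itself moves by 1.2 kcal/mol in the median, at least twice as far as a gap (0.1 kcal/mol); these numbers are on the change of the kind of energy alone, not on how true the harmonic treatment is.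

This pair's own move of the gap, 0.2 kcal/mol, lies within the 0.3 kcal/mol of eight in ten; the order of the two holds, with the allyl member the lower in electronic energy as in the zero-point-corrected energy.

How often such an estimate holds was counted on some computed cases of the class; for further cases it may hold less often.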